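An amino group and a methoxy group sit on neighbouring carbons of the reacting chain in `C=[C:6]([O:5]C)/[C:7](N)=[CH:1]\C>>C=[C:6]=[C:7](N)[C@H:1](C)[O:5]C`. The class of this step gathers steps that start from one molecule, drawn from two public data sets and recomputed at one level, in each of which, as here, a carbon-oxygen bond forms, a carbon-oxygen bond breaks, a carbon-carbon single bond becomes a double bond and a carbon-carbon double bond becomes a single bond. The class takes in which changing bonds share an atom and leaves out all else in a structure; in size the members go up to 10 non-hydrogen atoms. The reactant is a conjugated diene: a methylene end is double-bonded to C6, C6 is singly bonded to C7, and C7 is double-bonded to C1. C6 carries the methoxy group through O5, C7 carries the amino group, and C1 carries one methyl group and one hydrogen. Two carbons, C6 and C7, lie between O5 and C1. Reactant and product are isomers, and neither carries a formal charge. The methoxy group changes carbon: the C6-O5 bond breaks and the C1-O5 bond forms. The C7-C1 bond drops to a single bond, and the C6-C7 bond rises to a double bond. At the saddle point, C1, O5, C6 and C7 form a ring of four atoms. The product is an allene: C6 now bears double bonds to the methylene carbon and to C7. C7 bears the amino group, and C1 is a stereocentre bearing the methoxy group, the methyl group and one hydrogen beside C7. In this class one molecule passes through the saddle point; level, geometries and harmonic frequencies: B3LYP-D3(BJ)/def2-SVP, gas phase; both barriers count from the minimum at the reactant end of the path. No vibration is ever at rest; what all of them keep at absolute zero is the zero-point energy, and its change enters the barrier. A correction of -2.6 kcal/mol leads from this step's barrier of 80.4 kcal/mol in electronic energy to 77.8 kcal/mol with zero-point energy. 284 steps of the class are counted: their median correction is -2.5 kcal/mol, and four of five run from -3.2 kcal/mol to -1.6 kcal/mol; this step's correction lies inside that range. On a further step of the class take 2.5 kcal/mol off the electronic barrier and keep a margin of 0.9 kcal/mol: that held in at least four of five counted steps. The rule's answer for this step is 77.9 kcal/mol, the calculated barrier 77.8 kcal/mol; they part by 0.1 kcal/mol: inside the margin.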